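The ring of atoms in which the bonds change is assembled from the two molecules of `C[C:5]([CH:9]=[CH2:6])=[CH2:8].C[CH:4]=[S:3]>>C[C:5]1=[CH:9][CH2:6][C@@H:4](C)[S:3][CH2:8]1`. The step drawn here, read from left to right, is a hetero-Diels-Alder reaction of a diene with a thiocarbonyl compound. On the left stand a chain of four carbons, C8, C5, C9 and C6, with a methyl group on C5, and a carbon-sulfur double bond, C4-S3, with a methyl group on C4. Two new bonds close the six-membered ring of the product: C6-C4 forms and C8-S3 forms. C4-S3 drops to a single bond, and so do C5-C8 and C6-C9, while C9-C5 rises to a double bond. At the saddle point these reacting atoms form a ring of six atoms, and the transition state is endo, with methyl as the reference group.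

The saddle point and the minima on both sides were optimised at B3LYP-D3(BJ)/def2-SVP, and every other level named in this discussion is a single point on those geometries. How high does the barrier stand on these geometries? How far does its number differ from one level to the next, and what does each level give for the reaction energy? The level is B3LYP-D3(BJ)/def2-SVP in the gas phase and the energies are given in electronic energy, unless something else is named; a barrier is counted from the separated molecules.

The calculation starts the series with a barrier of 5.4 kcal/mol in electronic energy above the separated molecules at B3LYP-D3(BJ)/def2-SVP in the gas phase. For the whole step, the series opens with a reaction energy in electronic energy between the separate, relaxed molecules of the two sides at B3LYP-D3(BJ)/def2-SVP in the gas phase that comes to -41.7 kcal/mol. At B3LYP-D3(BJ)/def2-SVP, in electronic energy, the D3(BJ) dispersion term lowers the barrier, counted from the separated molecules, by 8.7 kcal/mol. Stripped of that term, the calculation yields a barrier of 14.1 kcal/mol in electronic energy above the separated molecules at B3LYP/def2-SVP//B3LYP-D3(BJ)/def2-SVP in the gas phase. The whole step there stands at a reaction energy in electronic energy between the separate, relaxed molecules of the two sides at B3LYP/def2-SVP//B3LYP-D3(BJ)/def2-SVP in the gas phase that comes to -34.5 kcal/mol.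

A change of basis set leads to a barrier of 13.5 kcal/mol in electronic energy above the separated molecules at B3LYP/6-31G(d)//B3LYP-D3(BJ)/def2-SVP in the gas phase. Set against B3LYP-D3(BJ)/def2-SVP, B3LYP/6-31G(d)//B3LYP-D3(BJ)/def2-SVP raises the barrier, counted from the separated molecules, by 8.1 kcal/mol, both in electronic energy in the gas phase. Over the whole step the calculation has a reaction energy in electronic energy between the separate, relaxed molecules of the two sides at B3LYP/6-31G(d)//B3LYP-D3(BJ)/def2-SVP in the gas phase that comes to -34.4 kcal/mol.

The last two levels share one functional and differ in basis set. The first of them carries a barrier of 11.5 kcal/mol in electronic energy above the separated molecules at ωB97X-D/6-311+G(d,p)//B3LYP-D3(BJ)/def2-SVP in the gas phase. Set against B3LYP-D3(BJ)/def2-SVP, ωB97X-D/6-311+G(d,p)//B3LYP-D3(BJ)/def2-SVP raises the barrier, counted from the separated molecules, by 6.1 kcal/mol, both in electronic energy in the gas phase. For the whole step it gives a reaction energy in electronic energy between the separate, relaxed molecules of the two sides at ωB97X-D/6-311+G(d,p)//B3LYP-D3(BJ)/def2-SVP in the gas phase that comes to -43.0 kcal/mol. The second carries a barrier of 12.7 kcal/mol in electronic energy above the separated molecules at ωB97X-D/def2-TZVP//B3LYP-D3(BJ)/def2-SVP in the gas phase. Set against B3LYP-D3(BJ)/def2-SVP, ωB97X-D/def2-TZVP//B3LYP-D3(BJ)/def2-SVP raises the barrier, counted from the separated molecules, by 7.3 kcal/mol, both in electronic energy in the gas phase. The whole step closes the series with a reaction energy in electronic energy between the separate, relaxed molecules of the two sides at ωB97X-D/def2-TZVP//B3LYP-D3(BJ)/def2-SVP in the gas phase that comes to -42.6 kcal/mol.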